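`[H]/N=[C:8]1\[N:2]([CH2:3]C)[CH:7]1C`

Start with the bonds C7-C3, C7-C8 and C3-N2, the ones to be made and broken in `[H]/N=[C:8]1\[N:2]([CH2:3]C)[CH:7]1C>>C[CH2:3][CH:7](C)[N:2]=[C:8]=N`. The class of this step gathers steps that start from one molecule, drawn from two public data sets and recomputed at one level, in each of which, as here, a carbon-carbon bond forms, a carbon-carbon bond breaks, a carbon-nitrogen bond breaks and a carbon-nitrogen single bond becomes a double bond. The sorting looks at the changing bonds and at which of them share an atom, at nothing beyond in the molecule; the members hold up to 10 non-hydrogen atoms.

What are you looking at on the left? The reactant is a three-membered ring of N2, C7 and C8. N2 bears an ethyl group, attached through its methylene carbon C3. C7 bears a methyl group and one hydrogen. C8 bears an imino group outside the ring, with one hydrogen on its nitrogen.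

Which bond opens the ring? That is C7-C8: when it breaks, the three-membered ring is gone. And what becomes of the ethyl group? C3-N2 breaks and C7-C3 forms. Now look at N2-C8, which rises to a double bond. At the saddle point the reacting atoms C3, C7, C8 and N2 form a ring of four atoms.

What is new in the product? It is an open-chain carbodiimide: C8 carries two double bonds, one to N2 and one to the nitrogen that bears the hydrogen. C7 now bears the ethyl group beside its methyl group, its hydrogen and N2.

Both barriers count from the minimum at the reactant end of the path, at B3LYP-D3(BJ)/def2-SVP in the gas phase, with geometries and harmonic frequencies of that level; in this class one molecule passes through the saddle point. A barrier with zero-point energy is the electronic barrier plus the change in the energy that vibrations retain at absolute zero. This step's barrier goes from 76.5 kcal/mol in electronic energy to 74.5 kcal/mol with zero-point energy: by -2.0 kcal/mol. 151 of this class's steps give a median correction of -3.2 kcal/mol; their middle four fifths span -4.2 kcal/mol to -2.4 kcal/mol; the step told here lies over that range. An estimate for a further step of the class: its electronic barrier with 3.2 kcal/mol taken off, give or take 1.0 kcal/mol; at least four counted steps in five bear that out. Checked on this step itself: 73.3 kcal/mol from the rule, 74.5 kcal/mol from the calculation, a distance of 1.2 kcal/mol, outside the margin.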